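How far along its path does the saddle point of the step `CC[S@:4](=O)c1cccc(F)c1.C[C:7](=[O:9])[O:6][OH:8]>>CC[S@:4](=O)(c1cccc(F)c1)=[O:8].C[C:7]([OH:9])=[O:6]` lie, how does that go with the reaction energy, and where does this step stand among the steps of its class?

The bonds to be made are S4-O8 and H8-O9, and the bonds to be broken are O8-H8 and O8-O6. Two bonds thus form and two break. O8 stands in three of these four bonds, and H8 in two of them. The sulfoxide `CC[S@](=O)c1cccc(F)c1` meets the peracid `CC(=O)OO`, and the products are the sulfone `CCS(=O)(=O)c1cccc(F)c1` and the carboxylic acid `CC(=O)O`. As drawn, from left to right, this step is an oxidation of a sulfoxide to a sulfone by a peracid.

Of the atoms in the four bonds, S4 alone comes from the sulfoxide; O6, O8, O9 and H8 all come from the peracid. S4 bears an ethyl group, joined through its methylene carbon, a fluorophenyl ring and one doubly bonded oxygen. The fluorine stands meta to the ring carbon bonded to S4, and the sulfoxide is drawn with a defined configuration at S4. In the peracid, C7 bears a methyl group, a double bond to O9 and a single bond to O6. O6 is bonded to O8, and O8 bears H8, at the end of the chain.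

The step passes O8 from the peracid to S4. In the sulfone, S4 bears the same ethyl group and the same ring, now with two doubly bonded oxygens: the one it had and O8. H8 stays within the peracid's part of the system, moving from O8 to O9, the oxygen that is doubly bonded to C7 in the peracid. O8-O6 breaks, so O6 stays on C7 as the other oxygen of the acid. The two carbon-oxygen bonds at C7 exchange their roles as drawn: O6-C7 rises to a double bond and C7-O9 drops to a single bond. O9 ends as the hydroxyl oxygen bearing the former H8, and the methyl group stays on C7.

At B3LYP-D3(BJ)/def2-SVP in the gas phase: electronic energies, counted from the complex of the two partners; a bond's progress is the share made of its change in Wiberg bond order between the path's two ends. 14.8 kcal/mol up to the saddle point, -61.9 kcal/mol from end to end of the path. The saddle point in numbers: S4-O8 2.09 Å (bond order 0.36), H8-O9 1.65 Å (bond order 0.15), O8-H8 1.01 Å (bond order 0.71) and O8-O6 1.81 Å (bond order 0.51). On the mean the four forming and breaking bonds have come 25% of their way at the saddle point; the 47 steps of its class computed alike show a median of 24%, eight of ten between 21% and 26%: this step lies at the upper edge of that span, within a point of its end. Cut in two at their median reaction energy, -64.1 kcal/mol, these steps part so: the more downhill half has its saddle points at a median of 23%, the other half at 25%: 2 points apart, the more downhill half the less far along, but step by step the tie is weak (a correlation of +0.46 between reaction energy and progress; under +0.50): in this class the two halves do not part clearly; this step is of the less downhill half. Beside two other classes computed alike, from the most downhill on, each with its median reaction energy and the median of how far the bonds have come at its saddle points: this step's class, 47 steps: -64.1 kcal/mol, 24%; a concerted [3,3] rearrangement of an O-allylic thiono compound to the S-allylic thiolo compound, 205 steps: -11.7 kcal/mol, 42%; a 1,3-shift of a silyl group from nitrogen to oxygen, 162 steps: +4.6 kcal/mol, 52%. On a next step of this step's class allow for 3 points to either side of the class's median: eight of ten or more of its steps lie within that. The def2-SVP basis is too small for the bonds of oxidised sulfur. On the same geometries the more reliable ωB97M-V/def2-TZVP gives this step a reaction energy of -76.9 kcal/mol. At ωB97M-V/def2-TZVP the median reaction energy for this step's class would be about -78 kcal/mol in place of -64.1 kcal/mol.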